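The bonds come first: in `CC[N+:7](=[CH2:4])[CH-:1][C:6]1=[C:9]([CH3:2])CCC1>>CC[N:7]([CH3:4])/[CH:1]=[C:6]1/CCC[C:9]1=[CH2:2]`, H2-C4 has to be made and H2-C2 has to be broken. I read the left side. C2 is a methyl carbon on C9. C9 and C6 belong to a five-membered ring and are joined by a double bond. C6 carries C1, C1 carries a formal minus charge, and C1 is joined to N7. N7 carries a formal plus charge, an ethyl group and the methylene carbon C4. So the chain runs C2, C9, C6, C1, N7, C4, and H2 has to get from one end to the other.

I read the right side. C4 is now a methyl carbon, and the formal charges are gone. C2-C9 rises to a double bond. C6-C1 rises to a double bond. C9-C6 drops to a single bond. N7-C4 drops to a single bond.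

The step drawn here, read from left to right, is a [1,6] shift of hydrogen from a methyl group, cis to the dipole on the far carbon of the vinyl group, to the methylene end of a vinyl azomethine ylide, giving an N-methyl-1-aminodiene.

I fix the structures now: the saddle point and the minima on both sides are those optimised at B3LYP-D3(BJ)/def2-SVP in the gas phase. Two questions stay open. How high is the barrier to this transfer? How far does that number differ from level to level?

What follows is electronic energy at B3LYP-D3(BJ)/def2-SVP in the gas phase, with each barrier counted from the reactant at its lowest located minimum, wherever nothing else is named.

I take the shifts one level at a time, starting on the same basis set. In electronic energy in the gas phase, the change from B3LYP-D3(BJ)/def2-SVP to B3LYP/def2-SVP//B3LYP-D3(BJ)/def2-SVP raises the barrier, counted from the reactant at its lowest located minimum, by 1.6 kcal/mol. Now I change the basis set. In electronic energy in the gas phase, the change from B3LYP-D3(BJ)/def2-SVP to B3LYP-D3(BJ)/6-31G(d)//B3LYP-D3(BJ)/def2-SVP moves the barrier, counted from the reactant at its lowest located minimum, by 0.2 kcal/mol: the two values count as about the same. Now I stay on that basis set and change to another functional. In electronic energy in the gas phase, the change from B3LYP-D3(BJ)/def2-SVP to M06-2X/6-31G(d)//B3LYP-D3(BJ)/def2-SVP moves the barrier, counted from the reactant at its lowest located minimum, by 0.6 kcal/mol: the two values count as about the same.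

Now the barriers themselves, in that same order. The hydrogen transfer starts from a 5.9 kcal/mol barrier in electronic energy above the reactant at its lowest located minimum at B3LYP-D3(BJ)/def2-SVP in the gas phase. Next on my list comes a 7.5 kcal/mol barrier in electronic energy above the reactant at its lowest located minimum at B3LYP/def2-SVP//B3LYP-D3(BJ)/def2-SVP in the gas phase. Then I write down a 6.1 kcal/mol barrier in electronic energy above the reactant at its lowest located minimum at B3LYP-D3(BJ)/6-31G(d)//B3LYP-D3(BJ)/def2-SVP in the gas phase. The list closes with a 6.5 kcal/mol barrier in electronic energy above the reactant at its lowest located minimum at M06-2X/6-31G(d)//B3LYP-D3(BJ)/def2-SVP in the gas phase.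

One question remains: what separates the two ends of the step? I begin with a reaction energy that comes to -18.6 kcal/mol in electronic energy between the reactant and the product, each at its lowest located minimum at B3LYP-D3(BJ)/def2-SVP in the gas phase. Next I note a reaction energy that comes to -17.6 kcal/mol in electronic energy between the reactant and the product, each at its lowest located minimum at B3LYP/def2-SVP//B3LYP-D3(BJ)/def2-SVP in the gas phase. Then comes a reaction energy that comes to -20.4 kcal/mol in electronic energy between the reactant and the product, each at its lowest located minimum at B3LYP-D3(BJ)/6-31G(d)//B3LYP-D3(BJ)/def2-SVP in the gas phase. I finish with a reaction energy that comes to -23.3 kcal/mol in electronic energy between the reactant and the product, each at its lowest located minimum at M06-2X/6-31G(d)//B3LYP-D3(BJ)/def2-SVP in the gas phase.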